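The groups on and next to the reacting atoms can be read directly from the reaction as drawn, `C1C[N+:1]([O-:8])=[CH:9]C1.COC[C:7]#[N:6]>>COC[C:7]1=[N:6][C@H:9]2CCC[N:1]2[O:8]1`. The step drawn here, read from left to right, is a 1,3-dipolar cycloaddition of a nitrone to a nitrile.

In the nitrone, `C1C[N+:1]([O-:8])=[CH:9]C1`, N1 carries a formal positive charge and O8 a formal negative charge. N1 is doubly bonded to C9, and these two atoms belong to a five-membered ring completed by three methylene groups. C9 bears one hydrogen and one of those methylene groups, while N1 bears O8 and another of them. Outside the ring, O8 and that hydrogen are the only atoms on N1 and C9.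

The partner, `COC[C:7]#[N:6]`, is an open-chain nitrile. N6 is a terminal atom, triply bonded to C7, and C7 carries a methylene group whose other bond goes to a methoxy group. The ether oxygen of that group is one atom removed from C7 and takes no part in the bonds that change.

Two bonds form between the molecules: C9-N6 joins the ring carbon of the nitrone to the nitrile nitrogen, and O8-C7 joins the nitrone oxygen to the nitrile carbon. The reaction as drawn joins neither C9 to C7 nor O8 to N6. C9-N1 drops to a single bond, and N6-C7, triple in the nitrile, is drawn as a double bond in the product.

The product, `COC[C:7]1=[N:6][C@H:9]2CCC[N:1]2[O:8]1`, holds a new ring through C7, N6, C9, N1 and O8, fused to the original ring along C9-N1. C9 is now a stereocentre, drawn as one configuration, and C7 bears O8 and the methoxymethyl side chain. The formal charges on N1 and O8 are gone.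

Barriers from the separated molecules, in electronic energy, in the gas phase, on geometries optimised at B3LYP-D3(BJ)/def2-SVP. 6.5 kcal/mol at B3LYP-D3(BJ)/def2-SVP, 9.3 kcal/mol at ωB97M-V/def2-TZVP: this step's barrier moves by +2.8 kcal/mol between the two. For that change the class's median is +3.2 kcal/mol over 49 steps computed alike; eight of ten lie between +1.3 kcal/mol and +4.0 kcal/mol; this step lies inside that span. Add the class's median to a barrier at B3LYP-D3(BJ)/def2-SVP: in eight of ten or more of these steps the sum lay within 1.9 kcal/mol of the barrier at ωB97M-V/def2-TZVP; on a next step of the class allow for as much. On this step itself 6.5 kcal/mol with the median added gives 9.7 kcal/mol, 0.4 kcal/mol from the 9.3 kcal/mol at ωB97M-V/def2-TZVP: within that allowance; taken as it is, the barrier at B3LYP-D3(BJ)/def2-SVP misses that at ωB97M-V/def2-TZVP by 2.8 kcal/mol; this step is itself among the 49 steps counted.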